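Groups at the reacting atoms first, straight off the drawing: `[CH:1]#[N+:4][CH2-:9].C[C:5]1=[CH:8]C1>>C[C@@:5]12C[C@@H:8]1[CH2:9][N:4]=[CH:1]2`. As drawn, from left to right, this step is a 1,3-dipolar cycloaddition of a nitrile ylide to an alkene.

The first molecule, `[CH:1]#[N+:4][CH2-:9]`, is a chain of three heavy atoms with no substituent on any of them. C1 carries one hydrogen and is triple-bonded to N4. N4 has the formal plus charge and no hydrogen. C9 is a methylene end with the formal minus charge.

The second molecule, `C[C:5]1=[CH:8]C1`, is a cyclopropene: a three-membered ring of C5, C8 and one unlabelled methylene carbon, with the double bond C5-C8 inside the ring. C5 bears a methyl group and has no hydrogen. C8 bears one hydrogen. The two alkene carbons therefore differ, and it matters which end of the chain goes to which carbon.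

Two bonds form, both between the two molecules. C1-C5 joins the hydrogen-bearing end of the chain to the methyl-bearing alkene carbon. C9-C8 joins the methylene end to the alkene carbon that has the hydrogen. C5-C8 drops to a single bond and stays in the three-membered ring. No bond breaks, and all seven heavy atoms end up in one molecule, three from the chain and four from the cyclopropene.

New in `C[C@:5]12[CH:1]=[N:4][CH2:9][C@H:8]1C2` is a five-membered ring of C1, N4, C9, C8 and C5, which shares C5-C8 with the three-membered ring. C5 now bears the methyl group, the ring methylene, C8 and C1. C8 bears its hydrogen, the ring methylene, C5 and C9. C1 keeps its hydrogen and N4 has a double bond to it, and C9 is a methylene between N4 and C8. The formal charges are gone, and C5 and C8 are both drawn as stereocentres.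

Both barriers count from the separated molecules, at B3LYP-D3(BJ)/def2-SVP, with geometries and harmonic frequencies of that level, as ideal gases at 298.15 K and 1 atm each; in this class two molecules meet at the saddle point. A Gibbs free energy of activation adds to the electronic barrier the changes in zero-point energy, thermal enthalpy and, times minus the temperature, entropy. 2.6 kcal/mol in electronic energy, 15.4 kcal/mol in free energy: a correction of +12.8 kcal/mol. Two molecules become one unit at the saddle point, so free motion turns into vibration: the entropy term alone comes to +12.2 kcal/mol. 104 reactions of the class are counted: their median correction is +13.2 kcal/mol, and four of five run from +12.6 kcal/mol to +13.8 kcal/mol; here it lies inside that range. What to try on a further reaction of the class: add 13.2 kcal/mol, allow a margin of 0.6 kcal/mol; at least four cases in five stayed inside that. Here: 2.6 kcal/mol plus 13.2 kcal/mol makes 15.8 kcal/mol, against 15.4 kcal/mol computed: 0.4 kcal/mol apart, inside the margin.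

How often such an estimate holds was counted on some computed cases of the class; for further cases it may hold less often.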